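`[CH:9]#[N+:1][NH-:5].C[C:7](C)=[CH:4]C1CCCC1>>C[C:7]1(C)[CH:9]=[N:1][NH:5][C@@H:4]1C1CCCC1`

`[CH:9]#[N+:1][NH-:5].COC(OC)[CH:4]=[C:7](C)C>>COC(OC)[C@H:4]1[NH:5][N:1]=[CH:9][C:7]1(C)C`

Each of the two reactions drawn here, read from left to right, is a 1,3-dipolar cycloaddition of a nitrile imine to an alkene.

The nitrile imine is the same molecule in the cyclopentyl member and the dimethoxymethyl member: a chain of three atoms, C9, N1 and N5, with a triple bond drawn between C9 and N1, a formal positive charge on N1, a formal negative charge on N5, and one hydrogen on each end atom. The alkene partner also shares its frame: a double bond C7-C4, with two methyl groups on C7 and one hydrogen on C4. No bond breaks as drawn. Two bonds form, C9-C7 and N5-C4. C7-C4 drops to a single bond, and C9-N1, drawn triple in the nitrile imine, is drawn double in the product. The one group that is changed is the remaining substituent on C4, an atom that forms a new bond. In the cyclopentyl member it is a saturated ring of five carbons, joined to C4 through one ring carbon. In the dimethoxymethyl member it is a single carbon that carries one hydrogen and two methoxy groups. Each product is a ring of five atoms, C4, C7, C9, N1 and N5, with two methyl groups on C7, a hydrogen on N5, and the changed group on C4, drawn as a stereocentre.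

No lower barrier is named where the two lie within 1.0 kcal/mol; the level and the medium stay the same throughout: B3LYP-D3(BJ)/def2-SVP, in the gas phase; no structure is optimised anew for the other kind of energy: geometries and harmonic frequencies are those of B3LYP-D3(BJ)/def2-SVP; the zero of both barriers is the separated molecules; the zero-point-corrected energy is the electronic energy plus the zero-point energy of the harmonic vibrations.

The barriers in electronic energy are 7.4 kcal/mol for the cyclopentyl member and 6.3 kcal/mol for the dimethoxymethyl member, a gap of 1.1 kcal/mol with the dimethoxymethyl member as the lower.

In the zero-point-corrected energy the calculation gives 8.6 kcal/mol for the cyclopentyl member and 7.7 kcal/mol for the dimethoxymethyl member: 0.9 kcal/mol apart, and so too close to call.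

The change from electronic energy to the zero-point-corrected energy moves the cyclopentyl member's barrier by +1.2 kcal/mol and the dimethoxymethyl member's by +1.4 kcal/mol; the gap between the two, counted as the dimethoxymethyl member's barrier less the cyclopentyl member's, changes from -1.1 kcal/mol to -0.9 kcal/mol, by 0.2 kcal/mol.

Across 51 counted pairs of 66 reactions in this class, a single barrier moves by a median of 1.4 kcal/mol, the gap of a pair by a median of 0.2 kcal/mol, signs left aside; eight of ten gaps stay within 0.3 kcal/mol; 34 of the pairs have a gap that is called in electronic energy: in the zero-point-corrected energy the order is kept in 32 of these, turned round in none and too close to call in 2; this pair is one of those counted.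

As for a further pair of this class, carry the gap over from electronic energy to the zero-point-corrected energy unchanged and allow 0.3 kcal/mol, which covers eight cases of ten; a single barrier is another matter: its median move, 1.4 kcal/mol, is at least twice the gap's, 0.2 kcal/mol; none of these numbers says how accurate the harmonic treatment is.

The gap of this pair moves by 0.2 kcal/mol, which lies within the 0.3 kcal/mol that covers eight cases of ten; and the order that is called in electronic energy cannot be called in the zero-point-corrected energy.

How often such an estimate holds was counted on some computed cases of the class; for further cases it may hold less often.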